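In `[CH:3]#[N+:4][CH2-:8].CCS[CH:5]=[CH2:2]>>CCS[C@@H:5]1[CH2:8][N:4]=[CH:3][CH2:2]1`, two bonds have to be made, C3-C2 and C8-C5, and none has to be broken. As drawn, from left to right, this step is a 1,3-dipolar cycloaddition of a nitrile ylide to an alkene. The ylide is a chain of three heavy atoms: C3, N4 and C8. C3 carries one hydrogen and a triple bond to N4, and N4 bears the formal positive charge. N4 is singly bonded to C8, a methylene carbon that bears the formal negative charge. Hydrogen is the sole substituent on the two carbons of the ylide, and N4 carries none. The alkene is ethyl vinyl sulfide, in which C5 and C2 are joined by a double bond. C2 is a methylene end with two hydrogens. C5 carries one hydrogen and an ethylthio group, attached through its sulfur atom, and this group is the sole substituent of the alkene. The new bond C3-C2 joins the hydrogen-bearing end of the ylide to the methylene end of the alkene. The new bond C8-C5 joins the methylene end of the ylide to the sulfur-bearing carbon of the alkene. C2-C5 drops to a single bond. In the product, five atoms make up a ring, in the sequence C5, C8, N4, C3 and C2, and this ring holds one nitrogen and four carbons. N4 and C3 are joined in the product by a double bond, the sole double bond of the ring, and C3 still carries its hydrogen. C8 stands between N4 and C5 as a ring methylene group, and C2 stands between C3 and C5 as a second one. The ethylthio group remains on C5, which also keeps its hydrogen. C5 is bonded to four different neighbours in the product, namely hydrogen, sulfur, C8 and C2, and it is drawn as a stereocentre. The product carries no formal charge.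

How far a bond has come means the share that it has made of its change in Wiberg bond order between the path's two ends; energies are electronic, at B3LYP-D3(BJ)/def2-SVP, in the gas phase, counted from the complex of the two partners. 9.6 kcal/mol is the barrier, -63.2 kcal/mol the reaction energy. At the saddle point C3-C2 measures 2.35 Å (bond order 0.27) and C8-C5 measures 2.54 Å (bond order 0.22). At the saddle point the two forming bonds have come 25% of their way on the mean; its class, 166 steps computed alike, has a median of 23%, with eight of ten from 17% to 27%: this step lies inside that span. Cut in two at their median reaction energy, -61.9 kcal/mol, these steps part so: the more downhill half has its saddle points at a median of 22%, the other half at 24%: in this class the bonds have come less far at the saddle points of the more downhill steps; this step is of the more downhill half. Three classes, computed alike and ordered by their median reaction energies, each with that median and, behind it, the median of how far the bonds have come at its saddle points: this step's class, 166 steps: -61.9 kcal/mol, 23%; a transfer of two hydrogens from an amine borane to an imine, 36 steps: -19.1 kcal/mol, 38%; a [2+2] cycloreversion of a beta-lactam to an alkene and an isocyanate, 34 steps: +13.8 kcal/mol, 66%. Within 6 points of the median of this step's class: there lie eight of ten or more of its steps, and so much a next step of the class has to allow for; less far the more downhill that next step is. This step's reaction energy is better taken from ωB97M-V/def2-TZVP, which on the same geometries gives -71.4 kcal/mol. At ωB97M-V/def2-TZVP the median reaction energy for this step's class would be about -70 kcal/mol in place of -61.9 kcal/mol.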